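Which bonds have to be made and broken in `CO[C:3](C)=[C:1]=O.CC(C)[CH:8]=[O:7]>>CO[C@:3]1(C)[C:1](=O)[O:7][C@H:8]1C(C)C`? As drawn, from left to right, this step is a [2+2] cycloaddition of a ketene with a carbonyl compound to a beta-lactone. Start with the new bonds: you have to make C3-C8 and C1-O7. What gives way? C3-C1 drops to a single bond, and C8-O7 drops to a single bond. Now the molecules themselves, and what do you have on the left? You have the ketene `CO[C:3](C)=[C:1]=O`: C1 is its central carbon, doubly bonded to C3 on one side and to its own oxygen on the other. C3 carries a methoxy group and a methyl group. And its partner? That is the aldehyde `CC(C)[CH:8]=[O:7]`, isobutyraldehyde by name. C8 is the carbonyl carbon, with one hydrogen and an isopropyl group on it, and O7 is the carbonyl oxygen. What stands on the right? A single molecule, `CO[C@:3]1(C)[C:1](=O)[O:7][C@H:8]1C(C)C`, the beta-lactone, whose core is a four-membered ring. C1 is now the carbonyl carbon of the lactone, and O7 is the ring oxygen, bonded to both C1 and C8. Where do you find stereocentres in that product? At C3 and at C8, each with its configuration drawn. Electronic energies in the gas phase are used throughout; a reaction energy is the difference between the separate, relaxed molecules of the two sides; the two levels differ in how the energy is computed, not in the structures: the geometries are those of B3LYP-D3(BJ)/def2-SVP. For this step the calculation gives a reaction energy of -34.5 kcal/mol at B3LYP/def2-SVP and of -41.3 kcal/mol at B3LYP-D3(BJ)/def2-SVP; the shift is -6.8 kcal/mol. Over 383 counted steps of this class, the median shift is -5.6 kcal/mol and eight of ten fall between -7.2 kcal/mol and -4.3 kcal/mol; among those counted, this step lies inside that span. On a further step of the class, the reaction energy at B3LYP-D3(BJ)/def2-SVP is estimated as the one at B3LYP/def2-SVP less 5.6 kcal/mol, with a margin of 1.6 kcal/mol, that span's farthest reach from its median; it is the shift's spread that the margin measures: how near either level comes to the true value is another matter. Applied to this step, the rule turns -34.5 kcal/mol into -40.1 kcal/mol (less 5.6 kcal/mol); the calculation at B3LYP-D3(BJ)/def2-SVP has -41.3 kcal/mol, 1.2 kcal/mol away, inside the margin.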